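What could be seen before any calculation? Only the drawn structures, the bonds that change, the level and the medium. What could be seen of energies, distances or bond orders? Nothing. The reaction is `CC[C:5]([CH:2]=[CH2:8])=[CH2:3].O=[N+]([O-])[CH:1]=[CH2:7]>>CC[C:5]1=[CH:2][CH2:8][C@@H:1]([N+](=O)[O-])[CH2:7][CH2:3]1`, and partner A is `[CH2:8]=[CH:2][C:5](=[CH2:3])CC`, which bears C2, C3, C5 and C8, and partner B is `[CH2:7]=[CH:1][N+](=O)[O-]`, which bears C1 and C7. On the drawn structures, C8-C1 forms and C3-C7 forms, so a six-membered ring closes. The ethyl group stands on C5, which is joined to C3. The nitro group stands on C1, which is joined to C7.

From these structures the forecaster reasoned that the ethyl group would feed electron density into the diene, above all at C3. It reasoned that the nitro group would leave C7 as the carbon most ready to accept that density. The contact between C3 and C7 was therefore expected to be the shorter of the two at the saddle point. The contact at the nitro-bearing carbon was expected to be clearly longer, since that carbon should keep negative charge as long as it can. The forecaster argued that the complementary pair of partners should bring the barrier below that of an unactivated pair. For the same reason it expected the saddle point to come early, with both new contacts still long.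

What has to be known to test any of this? The geometry of the saddle point comes before everything else, and within it the two new contacts. At that point the reacting atoms form a ring of six atoms, in the endo arrangement. Take the contact at the nitro-bearing carbon: the optimised structure has a C8-C1 distance of 2.48 Å at the transition state. The forecast of 2.48 Å for C8-C1 is exactly the calculated value and counts as a hit. The other contact joins the two methylene ends, and here the calculation finds a C3-C7 distance of 2.14 Å. On this second distance, the forecast of 2.12 Å for C3-C7 is 0.02 Å shorter than the calculated value and counts as a hit. For scale, the finished ring shows a C8-C1 distance of 1.53 Å at the product end of the path and a C3-C7 distance of 1.53 Å.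

A distance alone does not say how much bonding there is. What measure is used for that? Here by bond order is meant the Wiberg bond order in the IAO basis, by charge the IAO charge, at B3LYP-D3(BJ)/def2-SVP. On that measure C8-C1 has covered 22% of the way to its product bond order at the transition state, and C3-C7 has covered 40% of the way to its product bond order. Averaging is the next thing to ask for: on average the two forming bonds stand at 31% of their change in bond order. Where on the way from reactants to product does that put the saddle point? The blind forecast that the transition state would be early holds: the saddle point is early.

How much charge passes between the two molecules at that point? In the computed structure partner A has given up 0.17 e of charge at the transition state. Which pair of frontier orbitals lies closer? As computed, the gap from the HOMO of partner A to the LUMO of partner B at B3LYP-D3(BJ)/def2-SVP, 3.7 eV, is smaller than the gap from the HOMO of partner B to the LUMO of partner A at B3LYP-D3(BJ)/def2-SVP, 7.4 eV.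

The height of the barrier remains, and a height means nothing until its convention is fixed: unless something else is named, an energy here is an electronic energy at B3LYP-D3(BJ)/def2-TZVP on geometries from B3LYP-D3(BJ)/def2-SVP in the gas phase, and a barrier is counted from the separated molecules. Where does the reaction end in energy? The ring closure comes with a -43.5 kcal/mol reaction energy in electronic energy between the separate, relaxed molecules of the two sides at B3LYP-D3(BJ)/def2-TZVP//B3LYP-D3(BJ)/def2-SVP in the gas phase. How firmly does the barrier itself stand when the method is exchanged on fixed geometries? The answer is a spread: keeping the structures of the saddle point and of the minima on both sides as B3LYP-D3(BJ)/def2-SVP gave them, the barrier in electronic energy above the separated molecules in the gas phase is 6.2 kcal/mol at B3LYP-D3(BJ)/def2-SVP, 5.0 kcal/mol at PBE0-D3(BJ)/def2-SVP, 8.4 kcal/mol at PBE0-D3(BJ)/def2-TZVP, 14.2 kcal/mol at ωB97M-V/def2-TZVP and 10.4 kcal/mol at B3LYP-D3(BJ)/def2-TZVP. Regarding that final value, the blind forecast of 13.5 kcal/mol for the barrier in electronic energy above the separated molecules at B3LYP-D3(BJ)/def2-TZVP//B3LYP-D3(BJ)/def2-SVP in the gas phase lies 3.1 kcal/mol over the calculated value. With the geometries unchanged, a better level, ωB97M-V/def2-TZVP, gives this step a reaction energy of -51.5 kcal/mol.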